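I start with the rings as drawn. The trifluoroacetyl member is `C[C@H:2]1[CH:9]=[C:3](C(=O)C(F)(F)F)[CH2:5][S:8]1(=O)=O` and the acetoxymethyl member is `CC(=O)OC[C:3]1=[CH:9][C@H:2](C)[S:8](=O)(=O)[CH2:5]1`. Each ring holds C2, C9, C3, C5 and S8, and it is five-membered. C2 carries a methyl group. S8 carries two oxygens. C3 is double-bonded to C9, and it carries the group that varies.

Now the reaction, `C[C@H:2]1[CH:9]=[C:3](C(=O)C(F)(F)F)[CH2:5][S:8]1(=O)=O>>C/[CH:2]=[CH:9]/[C:3](C(=O)C(F)(F)F)=[CH2:5].O=[S:8]=O`. C2-S8 and C5-S8 break, and sulfur dioxide leaves. C2-C9 rises to a double bond. C3-C5 rises to a double bond. C9-C3 drops to a single bond. So the varied group keeps its own bond to C3, and it sits on an atom next to C5, which loses its bond to S8.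

What would that group do? The forecaster reasoned that a carbonyl on C3 would be conjugated with the forming diene. It reasoned that this carbonyl would take up electron density from the carbons loosening from sulfur, and that the trifluoromethyl group would sharpen the effect. The forecaster expected this to stabilise the transition state beyond the reactant. The forecaster thought the ester of the acetoxymethyl group would be insulated by a saturated carbon. It expected the carbonyl to stabilise the conjugated reactant as well, and it thought the gap would stay in check. The forecaster expected the trifluoroacetyl member to have the lower barrier.

The level is ωB97M-V/def2-TZVP//B3LYP-D3(BJ)/def2-SVP in the gas phase and the energies are given in electronic energy, unless something else is named; a barrier is counted from the reactant at its lowest located minimum. The blind forecast that the trifluoroacetyl member would have the lower barrier does not hold: the barrier in electronic energy above the reactant at its lowest located minimum at ωB97M-V/def2-TZVP//B3LYP-D3(BJ)/def2-SVP in the gas phase for the acetoxymethyl member, 30.7 kcal/mol, is lower than that for the trifluoroacetyl member, 33.1 kcal/mol.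

I take the gap next. The barrier in electronic energy above the reactant at its lowest located minimum at ωB97M-V/def2-TZVP//B3LYP-D3(BJ)/def2-SVP in the gas phase of the trifluoroacetyl member lies 2.4 kcal/mol above that of the acetoxymethyl member. The blind forecast of 1.5 kcal/mol for the gap by which the trifluoroacetyl member would lie below the other, both barriers taken in electronic energy above the reactant at its lowest located minimum at ωB97M-V/def2-TZVP//B3LYP-D3(BJ)/def2-SVP in the gas phase, came out 3.9 kcal/mol too large.

I stay with the two members. The barrier in electronic energy above the reactant at its lowest located minimum at B3LYP-D3(BJ)/def2-SVP in the gas phase for the trifluoroacetyl member, 19.4 kcal/mol, is higher than that for the acetoxymethyl member, 16.2 kcal/mol.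

On to the transition states. C3 is bonded to C5, so I look at C5-S8 and then at C2-S8. The bond orders are of Wiberg's kind, in the IAO basis, at B3LYP-D3(BJ)/def2-SVP. The two members are about the same in the C5-S8 distance and the mean share of their change in bond order that the two breaking bonds have made, all at the transition state.

Now C2-S8. C2-S8 at the transition state of the acetoxymethyl member, 2.40 Å, is shorter than that bond at the transition state of the trifluoroacetyl member, 2.47 Å.

I compare the two breaking bonds inside each member. C5-S8 at the transition state of the trifluoroacetyl member, 2.20 Å, is shorter than C2-S8, 2.47 Å. In terms of progress, at the transition state of the trifluoroacetyl member, C5-S8 is less advanced than C2-S8. Over to the acetoxymethyl member: C2-S8 at the transition state of the acetoxymethyl member, 2.40 Å, is longer than C5-S8, 2.22 Å.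

How evenly do the two bonds go? The synchronicity at the transition state of the trifluoroacetyl member, 0.81, is smaller than that at the transition state of the acetoxymethyl member, 0.87.

Where do the saddle points sit on the path? The transition state is central in both members.

And where does the step end? The reaction energy in electronic energy between the separate, relaxed molecules of the two sides at ωB97M-V/def2-TZVP//B3LYP-D3(BJ)/def2-SVP in the gas phase for the trifluoroacetyl member, 18.8 kcal/mol, is higher than that for the acetoxymethyl member, 17.7 kcal/mol.

Does the C2-S8 distance at the transition state go along with the barrier in this pair?

In this pair the lower barrier in electronic energy above the reactant at its lowest located minimum at ωB97M-V/def2-TZVP//B3LYP-D3(BJ)/def2-SVP in the gas phase goes with the shorter C2-S8 distance at the transition state.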